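For the step `[H]/N=[C:3]1/CC(=O)[CH:1](C)[O:4]1>>[H]/N=[CH:3]/CC(=O)[C:1](C)=[O:4]`, how high is the barrier in each of two kinds of calculation on one set of geometries, where does the step stand among its class, and what allowance does that give for a next step of the class? This step is classed by the bonds that change in it: a carbon-hydrogen bond forms, a carbon-hydrogen bond breaks, a carbon-oxygen bond breaks and a carbon-oxygen single bond becomes a double bond; the other members are steps that start from one molecule, taken from two public data sets and computed anew, that share this pattern. In the steps of one class the same bonds change and the same ones share an atom; the members have at most 9 non-hydrogen atoms. The answer starts from the bonds: C3-H1 has to be made, C1-H1 and C3-O4 have to be broken, and C1-O4 rises to a double bond. The reactant is a neutral molecule built on a five-membered ring of four carbon atoms and the oxygen O4, which links C1 and C3. C3 carries a doubly bonded nitrogen outside the ring, and that nitrogen bears one hydrogen; the remaining bond of C3 runs to a ring methylene group. C1 carries a methyl group and H1, and its remaining bond runs to the ring ketone carbon. At the saddle point the reacting atoms C1, C3, O4 and H1 form a ring of four atoms. The product is an open chain in which C3 bears the former H1 beside its doubly bonded nitrogen and the methylene group, and C1 bears the methyl group and O4 as a ketone oxygen, next to the ketone group of the chain. Barriers from the minimum at the reactant end of the path, in electronic energy, in the gas phase, on geometries optimised at B3LYP-D3(BJ)/def2-SVP. This step's barrier is 85.1 kcal/mol at B3LYP-D3(BJ)/def2-SVP and 89.5 kcal/mol at ωB97M-V/def2-TZVP: it moves by +4.4 kcal/mol. The class's own record, 64 steps computed alike: a median move of +2.5 kcal/mol, eight of ten from +1.3 kcal/mol to +4.9 kcal/mol: this step lies inside that span. Take the barrier at B3LYP-D3(BJ)/def2-SVP of a next step computed alike and add the median of its class; the barrier at ωB97M-V/def2-TZVP should lie within 2.4 kcal/mol of that: of the steps counted, eight of ten or more bear that out. If nothing is added, this step's barrier at B3LYP-D3(BJ)/def2-SVP is 4.4 kcal/mol off the one at ωB97M-V/def2-TZVP; once the median is added the distance is 1.9 kcal/mol (the sum: 87.6 kcal/mol): within the allowance. This step is one of the 64 steps counted.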